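`N#Cc1ccc([S@:2](=O)[O:7][CH2:1][C:4]#[CH:5])cc1`

Structures first. S2 carries an aryl ring with a cyano group at its far end, one doubly bonded oxygen, and O7. O7 carries the methylene C1, and C1 is joined to C4, which is triple-bonded to the terminal carbon C5. The full step as drawn: `N#Cc1ccc([S@:2](=O)[O:7][CH2:1][C:4]#[CH:5])cc1>>N#Cc1ccc([S@@:2](=O)([CH:5]=[C:4]=[CH2:1])=[O:7])cc1`.

As drawn, from left to right, this step is a [2,3] rearrangement of a propargyl sulfinate to an allenyl sulfone.

In the drawing, C5-S2 forms and C1-O7 breaks, while O7-S2 rises to a double bond, C4-C1 rises to a double bond and C5-C4 drops to a double bond. S2, O7, C1, C4 and C5 form a ring of five atoms at the transition state.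

The forecaster pictured one transition state with the electrons moving in a loop across these five atoms. It reasoned that no charges would need to separate. It thought the loop would bend the alkyne and that the sulfur would have to reorganise, and it expected both demands to raise the barrier. The forecaster argued that the weak, polarised C1-O7 bond and a well-placed sulfur lone pair should keep the step within reach. On the energy of the whole step, the forecaster reasoned that trading a carbon-oxygen and a sulfur-oxygen single bond for a carbon-sulfur bond and a strong sulfur-oxygen double bond should be a clear gain. It thought the allene would give back part of that gain. It expected the cyano group to add a little to the drive toward product. It concluded that the product should lie below the reactant.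

Now for the energies. Barriers are counted from the reactant at its lowest located minimum; unless something else is named they are given in electronic energy, in the gas phase, at ωB97M-V/def2-TZVP//B3LYP-D3(BJ)/def2-SVP.

How high is the saddle point? The calculation gives a 28.5 kcal/mol barrier in electronic energy above the reactant at its lowest located minimum at ωB97M-V/def2-TZVP//B3LYP-D3(BJ)/def2-SVP in the gas phase. The blind forecast of 28.0 kcal/mol for the barrier in electronic energy above the reactant at its lowest located minimum at ωB97M-V/def2-TZVP//B3LYP-D3(BJ)/def2-SVP in the gas phase came out 0.5 kcal/mol too low, which counts as a hit.

The minimum at the reactant end of the path is a starting point of its own, and counting from there yields a 28.5 kcal/mol barrier in electronic energy above the minimum at the reactant end of the path at ωB97M-V/def2-TZVP//B3LYP-D3(BJ)/def2-SVP in the gas phase.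

Next, the same structures under other levels: on the geometries optimised at B3LYP-D3(BJ)/def2-SVP, the saddle point's and those of the minima on both sides, the barrier in electronic energy above the reactant at its lowest located minimum in the gas phase comes to 33.1 kcal/mol at B3LYP-D3(BJ)/def2-SVP, 26.9 kcal/mol at B3LYP-D3(BJ)/def2-TZVP, 36.4 kcal/mol at M06-2X/6-311+G(d,p), 31.1 kcal/mol at M06-2X/def2-TZVP and 28.5 kcal/mol at ωB97M-V/def2-TZVP. Set against the level of the geometries, each of the others shifts the count. Going from B3LYP-D3(BJ)/def2-SVP to B3LYP-D3(BJ)/def2-TZVP//B3LYP-D3(BJ)/def2-SVP, in electronic energy in the gas phase, lowers the barrier, counted from the reactant at its lowest located minimum, by 6.2 kcal/mol. Likewise, going from B3LYP-D3(BJ)/def2-SVP to M06-2X/6-311+G(d,p)//B3LYP-D3(BJ)/def2-SVP, in electronic energy in the gas phase, raises the barrier, counted from the reactant at its lowest located minimum, by 3.3 kcal/mol. The third comparison: going from B3LYP-D3(BJ)/def2-SVP to M06-2X/def2-TZVP//B3LYP-D3(BJ)/def2-SVP, in electronic energy in the gas phase, lowers the barrier, counted from the reactant at its lowest located minimum, by 2.0 kcal/mol.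

Solvent shifts come last. Going from the gas phase to a conductor-like polarizable continuum model of acetonitrile at B3LYP-D3(BJ)/def2-SVP, in electronic energy, lowers the barrier, counted from the reactant at its lowest located minimum, by 1.9 kcal/mol, and going from the gas phase to the SMD (solvation model based on density) continuum model of acetonitrile at B3LYP-D3(BJ)/def2-SVP, in electronic energy, lowers the barrier, counted from the reactant at its lowest located minimum, by 3.0 kcal/mol. For the other solvent, going from the gas phase to a conductor-like polarizable continuum model of toluene at B3LYP-D3(BJ)/def2-SVP, in electronic energy, moves the barrier, counted from the reactant at its lowest located minimum, by 1.0 kcal/mol, which counts as about the same, and going from the gas phase to the SMD (solvation model based on density) continuum model of toluene at B3LYP-D3(BJ)/def2-SVP, in electronic energy, lowers the barrier, counted from the reactant at its lowest located minimum, by 1.3 kcal/mol.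

Where does the step lead? The path ends with a reaction energy in electronic energy between the minima at the two ends of the path at ωB97M-V/def2-TZVP//B3LYP-D3(BJ)/def2-SVP in the gas phase that comes to -13.8 kcal/mol. The two sides also show a reaction energy in electronic energy between the separate, relaxed molecules of the two sides at ωB97M-V/def2-TZVP//B3LYP-D3(BJ)/def2-SVP in the gas phase that comes to -13.8 kcal/mol. The geometry level shows a reaction energy in electronic energy between the minima at the two ends of the path at B3LYP-D3(BJ)/def2-SVP in the gas phase that comes to -1.5 kcal/mol. The blind forecast of -20.0 kcal/mol for the reaction energy in electronic energy between the separate, relaxed molecules of the two sides at ωB97M-V/def2-TZVP//B3LYP-D3(BJ)/def2-SVP in the gas phase came out 6.2 kcal/mol too low.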